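`C[C@@H]1[C@@H](CO)[C@@H:4]2[N:8]=[N:9][C@@:3]1(C)[N:1]=[N:6]2>>C[C@@H]1[C@@H](CO)[CH:4]=[N:8][N:9]=[C:3]1C.[N:6]#[N:1]`

`C[C@@H]1[C@@H]([N+](=O)[O-])[C@@H:4]2[N:8]=[N:9][C@@:3]1(C)[N:1]=[N:6]2>>C[C@@H]1[C@@H]([N+](=O)[O-])[CH:4]=[N:8][N:9]=[C:3]1C.[N:6]#[N:1]`

As drawn, from left to right, either reaction is a retro-Diels-Alder loss of dinitrogen from the bridged adduct of an azine and an alkene or allene.

The single change between the two structures is one substituent: the hydroxymethyl member carries a hydroxymethyl group where the nitro member carries a nitro group. Each reactant is a bicycle with two bridgehead carbons, C3 and C4, joined by three bridges of two atoms each. One bridge is the double-bonded nitrogen pair N8 and N9, a second is the double-bonded nitrogen pair N1 and N6, and the third is a pair of saturated carbons. C3 bears a methyl group and C4 a hydrogen. Of the saturated carbons, the one bonded to C3 bears a methyl group, and the one bonded to C4 bears the changed group. That group therefore sits next to C4, an atom that gives up a bond, and on neither bridgehead itself. In both members C3-N1 and N6-C4 break, and no bond forms between separate atoms. In the same step, N8-N9 drops to a single bond, while C3-N9 and C4-N8 each rise to a double bond and N1-N6 rises to a triple bond. N1 and N6 leave as dinitrogen. The other product is a six-membered ring with two adjacent nitrogens, each double-bonded to a ring carbon, and it retains the changed group and both methyl groups.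

A gap is called only where it is larger than 1.0 kcal/mol; all barriers here are electronic energies in the gas phase; for either member a barrier is the height above the reactant at its lowest located minimum; the geometries come from B3LYP-D3(BJ)/def2-SVP for both levels.

The hydroxymethyl member's barrier stands at 11.6 kcal/mol and the nitro member's at 8.6 kcal/mol at B3LYP-D3(BJ)/def2-SVP, a gap of 3.0 kcal/mol with the nitro member as the lower.

For the hydroxymethyl member the barrier at ωB97M-V/def2-TZVP is 14.3 kcal/mol, for the nitro member it is 11.5 kcal/mol; the gap is 2.8 kcal/mol, and the lower barrier is the nitro member's.

The hydroxymethyl member's barrier moves by +2.7 kcal/mol from B3LYP-D3(BJ)/def2-SVP to ωB97M-V/def2-TZVP, the nitro member's by +2.9 kcal/mol: the gap (the nitro member's barrier less the hydroxymethyl member's) goes from -3.0 kcal/mol to -2.8 kcal/mol and so moves by 0.2 kcal/mol.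

Taking the counted pairs of the class together, 416 pairs of 385 reactions, the same change of level moves a barrier by 3.4 kcal/mol in the median and a pair's gap by 0.2 kcal/mol, sizes without sign; eight of ten gaps move by 0.4 kcal/mol or less; taken over the 71 pairs whose gap is called at B3LYP-D3(BJ)/def2-SVP: the same order at ωB97M-V/def2-TZVP in 56, the other order in none, too close to call in 15; this pair is one of those counted.

With a further pair of the class in view, the estimate of the gap at ωB97M-V/def2-TZVP is the gap at B3LYP-D3(BJ)/def2-SVP, to within 0.4 kcal/mol in eight cases of ten; the barriers themselves move at least twice as far: 3.4 kcal/mol in the median against 0.2 kcal/mol; these numbers are on the change of level alone, not on how true either level is.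

For this pair the gap's move is 0.2 kcal/mol: within the 0.4 kcal/mol that covers eight cases of ten; the pair's order holds: the nitro member has the lower barrier at B3LYP-D3(BJ)/def2-SVP and at ωB97M-V/def2-TZVP.

How often such an estimate holds was counted on some computed cases of the class; for further cases it may hold less often.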